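`C[Si](C)(C)c1cc[n:1]cc1.[CH3:2][Br:7]`

How can one and the same step, a pyridine ring meeting methyl bromide, have several different barriers?

Let us start with what is drawn, before any number. One partner is a six-membered ring with a trimethylsilyl group on one carbon. Three methyl groups sit on that silicon, and the silicon is bonded directly to the ring. The ring nitrogen, N1, stands opposite that carbon and carries no substituent. Its two ring neighbours each bear only a hydrogen. The other partner is methyl bromide: C2 carries three hydrogens and Br7.

The whole step reads `C[Si](C)(C)c1cc[n:1]cc1.[CH3:2][Br:7]>>C[Si](C)(C)c1cc[n+:1]([CH3:2])cc1.[Br-:7]`. Two bonds change: N1-C2 forms and C2-Br7 breaks. The left side is neutral, and the right side holds a cation, with the formal positive charge on N1, and a bromide anion. The step drawn here, read from left to right, is a Menshutkin-type alkylation of an azine at nitrogen by an alkyl halide.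

From these structures alone the forecaster reasoned that N1 would attack C2 from the side opposite Br7. The forecaster thought the silyl group would make the lone pair on N1 marginally more available. It expected that group to cost the approach to C2 nothing. The forecaster judged methyl bromide a good electrophile and expected a barrier close to that of pyridine itself. For the far end of the step, the forecaster reasoned that the polar medium would stabilise the separating ions strongly. It expected the products to lie below the separated reactants. It expected the silyl group to add a small stabilisation to the cation.

Now to your question. Each barrier below belongs to one saddle point, and what changes from one to the next is the zero or the method. Here is our convention: unless something else is named, an energy here is an electronic energy at ωB97M-V/def2-TZVP on geometries from B3LYP-D3(BJ)/ma-def2-SVP (with p functions on hydrogen) in a conductor-like polarizable continuum model of acetonitrile, and a barrier is counted from the separated molecules; the geometries were optimised in that medium too.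

On that footing the calculation gives a 14.7 kcal/mol barrier in electronic energy above the separated molecules at ωB97M-V/def2-TZVP//B3LYP-D3(BJ)/ma-def2-SVP (with p functions on hydrogen) in a conductor-like polarizable continuum model of acetonitrile. The blind forecast of 21.0 kcal/mol for the barrier in electronic energy above the separated molecules at ωB97M-V/def2-TZVP//B3LYP-D3(BJ)/ma-def2-SVP (with p functions on hydrogen) in a conductor-like polarizable continuum model of acetonitrile came out 6.3 kcal/mol too high.

Now move the zero. The two partners also form a complex, and that minimum at the reactant end of the path is a starting point of its own. Counted from this complex, the same saddle point has a 15.8 kcal/mol barrier in electronic energy above the complex of the two partners at ωB97M-V/def2-TZVP//B3LYP-D3(BJ)/ma-def2-SVP (with p functions on hydrogen) in a conductor-like polarizable continuum model of acetonitrile.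

How far apart do the two zeros lie on the geometry's own footing? Counted from the complex of the two partners the barrier in electronic energy at B3LYP-D3(BJ)/ma-def2-SVP (with p functions on hydrogen) in a conductor-like polarizable continuum model of acetonitrile is 1.4 kcal/mol higher than counted from the separated molecules. One caution: in a basis of this size each partner borrows the other's basis functions once the two are close, which lowers the complex and the transition state by a few kcal/mol against the separated molecules (basis-set superposition).

Next, leave every geometry alone and change only the method. With the saddle point and the minima on both sides kept as optimised at B3LYP-D3(BJ)/ma-def2-SVP (with p functions on hydrogen), the barrier in electronic energy above the separated molecules in a conductor-like polarizable continuum model of acetonitrile comes to 9.3 kcal/mol at B3LYP-D3(BJ)/ma-def2-SVP (with p functions on hydrogen), 9.9 kcal/mol at B3LYP-D3(BJ)/def2-TZVP, 14.6 kcal/mol at M06-2X/def2-TZVP and 14.7 kcal/mol at ωB97M-V/def2-TZVP.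

That leaves the place where the step leads, and here too the zero and the method have to be named. The path has a reaction energy of -20.9 kcal/mol in electronic energy between the minima at the two ends of the path at ωB97M-V/def2-TZVP//B3LYP-D3(BJ)/ma-def2-SVP (with p functions on hydrogen) in a conductor-like polarizable continuum model of acetonitrile. The same path shows a reaction energy of -26.0 kcal/mol in electronic energy between the minima at the two ends of the path at B3LYP-D3(BJ)/ma-def2-SVP (with p functions on hydrogen) in a conductor-like polarizable continuum model of acetonitrile. The step also has a reaction energy of -18.9 kcal/mol in electronic energy between the separate, relaxed molecules of the two sides at ωB97M-V/def2-TZVP//B3LYP-D3(BJ)/ma-def2-SVP (with p functions on hydrogen) in a conductor-like polarizable continuum model of acetonitrile. The blind forecast of -13.0 kcal/mol for the reaction energy in electronic energy between the separate, relaxed molecules of the two sides at ωB97M-V/def2-TZVP//B3LYP-D3(BJ)/ma-def2-SVP (with p functions on hydrogen) in a conductor-like polarizable continuum model of acetonitrile came out 5.9 kcal/mol too high.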